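Two reactions, as drawn: `FC(F)[C:10]1=[CH:2][C:6](=[O:3])[C:1](=[O:9])[O:5]1>>FC(F)[C:10]([CH:2]=[C:6]=[O:3])=[O:5].[C-:1]#[O+:9]` and `Clc1ccc([C:10]2=[CH:2][C:6](=[O:3])[C:1](=[O:9])[O:5]2)cc1>>Clc1ccc([C:10]([CH:2]=[C:6]=[O:3])=[O:5])cc1.[C-:1]#[O+:9]`.

The pair shown is made of two reactions of a single class: each time, from left to right as drawn, a loss of carbon monoxide from a furan-2,3-dione to an alpha-oxoketene.

Single change between the two structures: the difluoromethyl member has a difluoromethyl group on C10, and the 4-chlorophenyl member has a 4-chlorophenyl group there. Left-hand side, each member: one molecule, a five-membered ring of four carbons and one oxygen, with two neighbouring carbonyl groups. Right-hand side, each member: two molecules, carbon monoxide and the alpha-oxoketene, and the five-membered ring is gone.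

Bonds, the same for both members. O5-C1 and C1-C6 are gone. C1 and O9 make up the carbon monoxide, and C1-O9 rises to a triple bond. The other ring atoms stand in an open chain on the right-hand side. O5-C10 rises to a double bond, C6-C2 rises to a double bond, and C2-C10 drops to a single bond. That makes C10 a ketone carbon and gives a ketene unit over C2, C6 and O3.

The changed group sits on C10 on both sides, directly on an atom whose bonds change. C10 is bonded to O5, an end of O5-C1, and lies two bonds from C6, an end of C1-C6.

Gas phase and electronic energy are common to the four reaction energies; reactants and products keep the structures optimised at B3LYP-D3(BJ)/def2-SVP, at whichever level their energy is computed; one definition serves both members: right-hand side less left-hand side, taken between the separate, relaxed molecules of the two sides; two reaction energies within 1.0 kcal/mol of each other are too close to call; otherwise the more negative one is named as the lower.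

For the reaction energy at M06-2X/def2-TZVP the calculation returns 10.0 kcal/mol for the difluoromethyl member and 14.8 kcal/mol for the 4-chlorophenyl member; the difference comes to 4.8 kcal/mol, and the lower value belongs to the difluoromethyl member.

Taken at ωB97M-V/def2-TZVP, the reaction energy is 9.9 kcal/mol in the difluoromethyl member's case and 14.0 kcal/mol in the 4-chlorophenyl member's; the difluoromethyl member's reaction energy is the lower of the two, by 4.1 kcal/mol.

The difference, the 4-chlorophenyl member's reaction energy less the difluoromethyl member's, is itself a reaction energy: that of a formal exchange, the 4-chlorophenyl member's reaction run forwards and the difluoromethyl member's run backwards.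

The difluoromethyl member's reaction energy shifts by -0.1 kcal/mol between M06-2X/def2-TZVP and ωB97M-V/def2-TZVP; the 4-chlorophenyl member's shifts by -0.8 kcal/mol; the difference reads +4.8 kcal/mol at M06-2X/def2-TZVP and +4.1 kcal/mol at ωB97M-V/def2-TZVP and so changes by 0.7 kcal/mol.

In this class, where 391 pairs of 284 reactions are counted, the median shift of a reaction energy is 0.7 kcal/mol in size, the median change of a difference 0.2 kcal/mol; eight in ten differences change by 0.8 kcal/mol or less; for the 229 pairs that can be ranked at M06-2X/def2-TZVP, the ranking at ωB97M-V/def2-TZVP is the same in 212, reversed in none and too close to call in 17; this pair was itself counted for the class.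

In the case of one more pair from this class, carry the difference at M06-2X/def2-TZVP over unchanged; eight times out of ten the difference at ωB97M-V/def2-TZVP lies within 0.8 kcal/mol of that; in 212 of the 229 ranked pairs the lower member stays the same; one reaction energy alone shifts by 0.7 kcal/mol in the median, at least double the 0.2 kcal/mol of a difference; the 0.8 kcal/mol reflects how the differences scatter, not how accurate either level is.

In this pair the difference changes by 0.7 kcal/mol, within the rule's 0.8 kcal/mol; at M06-2X/def2-TZVP as at ωB97M-V/def2-TZVP, the lower reaction energy belongs to the difluoromethyl member.

How often such an estimate holds was counted on some computed cases of the class; for further cases it may hold less often.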